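`C[C@H:6]1O[C@@:4]1(C)[N:3]=[C:7]=O`

C6-C7 has to form and C4-C6 has to break in the step `C[C@H:6]1O[C@@:4]1(C)[N:3]=[C:7]=O>>C[C@H:6]1O[C:4](C)=[N:3][C:7]1=O`. What is called its class here: steps of two public data sets, computed anew, whose bonds form, break and change in order between the same elements and in the same pattern as this one's.

The reactant is an epoxide, a three-membered ring of C4, C6 and one oxygen atom, and its two ring carbons carry different groups. C6 bears a methyl group and a hydrogen atom. C4 bears a methyl group and, outside the ring, the nitrogen N3 of an isocyanate group. In that group N3 is doubly bonded to C7, and C7 is doubly bonded to a terminal oxygen atom. The four neighbours of C4 are thus the ring oxygen, C6, the methyl carbon and N3, and both C4 and C6 are drawn as stereocentres. C7 has two neighbours, N3 and its oxygen atom.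

The bond that breaks, C4-C6, is the carbon-carbon bond of the epoxide ring. The two carbon-oxygen bonds of that ring stand in the product as well, and the oxygen atom stays between C4 and C6. C6 exchanges C4 for C7 as its carbon partner and keeps its oxygen atom, methyl group and hydrogen atom. In the drawn structures C4-N3 rises to a double bond and N3-C7 drops to a single bond. At the saddle point the reacting atoms C4, N3, C7 and C6 form a ring of four atoms.

The product holds a new five-membered ring, closed by the new bond C6-C7, in which C4 now bears its methyl group and a double bond to N3, and C7 is a ring carbonyl carbon.

Electronic energies in the gas phase, barriers from the minimum at the reactant end of the path; both levels on geometries from B3LYP-D3(BJ)/def2-SVP. This step's barrier reads 60.2 kcal/mol at M06-2X/def2-TZVP and 58.7 kcal/mol at ωB97M-V/def2-TZVP, a move by -1.5 kcal/mol. Among the 135 steps of its class computed alike the median move is +0.7 kcal/mol; between -1.7 kcal/mol and +2.5 kcal/mol lie eight of ten: this step lies inside that span. The barrier at M06-2X/def2-TZVP with the class's median added came within 2.4 kcal/mol of the barrier at ωB97M-V/def2-TZVP in eight of ten or more of these steps: allow for as much on a next step of the class. For this step too the sum came within the allowance: 60.9 kcal/mol, 2.2 kcal/mol from its barrier at ωB97M-V/def2-TZVP; without the median added the miss is 1.5 kcal/mol; this step is itself among the 135 steps counted.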